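`CC(=O)[N:5]=[S@@:9](C(F)(F)F)[CH2:7][CH:8]=[CH2:6]`

C6-N5 has to be made and C7-S9 has to be broken in `CC(=O)[N:5]=[S@@:9](C(F)(F)F)[CH2:7][CH:8]=[CH2:6]>>CC(=O)[N:5]([CH2:6][CH:8]=[CH2:7])[S:9]C(F)(F)F`.

As drawn, from left to right, this step is a [2,3] rearrangement of an allyl sulfilimine to an N-allyl sulfenamide.

What is the molecule on the left? Its centre is S9, which carries three partners: a trifluoromethyl group, the methylene carbon C7 of the allyl chain, and N5 through a double bond. N5 has an acetyl group as its other partner. S9 is drawn as a stereocentre with a defined configuration.

What is the molecule on the right? Its centre is N5, which now carries three partners: the acetyl group, S9 through a single bond, and the methylene carbon C6. S9 has two partners, N5 and the carbon of the trifluoromethyl group, and its stereo mark is gone.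

What becomes of the three carbons between the two heteroatoms? On the left, the chain runs from S9 through C7 to C8, and C6 is its terminal alkene carbon. C8-C7 rises to a double bond, and C6-C8 drops to a single bond. On the right, the chain runs from N5 through C6 to C8, and C7 is the terminal alkene carbon.

The comparison is of electronic energies in the gas phase; the two levels differ in how the energy is computed, not in the structures: the geometries are those of B3LYP-D3(BJ)/def2-SVP; by reaction energy is meant the difference between the reactant and the product, each at its lowest located minimum.

From B3LYP-D3(BJ)/def2-SVP to B3LYP-D3(BJ)/def2-TZVP this step's reaction energy goes from -36.9 kcal/mol to -27.9 kcal/mol; that is a shift of +9.0 kcal/mol.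

Among the 70 steps counted for this class, the same change of level shifts the reaction energy by +8.7 kcal/mol in the median, by +7.9 kcal/mol to +9.6 kcal/mol in eight of ten; this step, one of those counted, lies inside that span.

For a further step in this class, add 8.7 kcal/mol to its reaction energy at B3LYP-D3(BJ)/def2-SVP to estimate the one at B3LYP-D3(BJ)/def2-TZVP, usually to within 0.9 kcal/mol (how far that span reaches from its median); that margin is on the change of level alone.

Applied to this step, the rule turns -36.9 kcal/mol into -28.2 kcal/mol (plus 8.7 kcal/mol), against -27.9 kcal/mol at B3LYP-D3(BJ)/def2-TZVP; the two values lie 0.3 kcal/mol apart, inside the margin; taken over unchanged, the value at B3LYP-D3(BJ)/def2-SVP would lie 9.0 kcal/mol from the one at B3LYP-D3(BJ)/def2-TZVP.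

How often such an estimate holds was counted on some computed cases of the class; for further cases it may hold less often.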